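`[NH:3]=[NH+:2][NH-:9]` is a chain of three nitrogens, each with one hydrogen: N3 sits at the end and is double-bonded to N2, which carries the positive charge, and N2 is single-bonded to N9, which carries the negative charge. `C[C:4]#[CH:8]` has a triple bond between C4 and C8, with a methyl group on C4 and a hydrogen on C8. The two ends of the chain bond to the two alkyne carbons: N3-C8 forms and N9-C4 forms. The methyl group therefore ends up on the ring carbon bonded to N9. In `C[C:4]1=[CH:8][NH:3][NH:2][NH:9]1` these atoms make up a five-membered ring. N3-N2 drops to a single bond, and C8-C4 is drawn as a double bond. At the saddle point the reacting atoms form a ring of five atoms.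

The saddle point and the minima on both sides were optimised at B3LYP-D3(BJ)/def2-SVP; every other level in these notes is a single point on those geometries. How high is the barrier at the geometry's own level? What does each other level give for these structures? What happens to the reaction energy? How far does each number lie from the one at the geometry's own level?

Convention for these notes: the level is B3LYP-D3(BJ)/def2-SVP in the gas phase and the energies are given in electronic energy, unless something else is named; a barrier is counted from the separated molecules.

The calculation gives a 12.8 kcal/mol barrier in electronic energy above the separated molecules at B3LYP-D3(BJ)/def2-SVP in the gas phase. Next in the row stands a 17.7 kcal/mol barrier in electronic energy above the separated molecules at B3LYP/def2-SVP//B3LYP-D3(BJ)/def2-SVP in the gas phase. Its neighbour, with the same name and the other basis set, is a 17.2 kcal/mol barrier in electronic energy above the separated molecules at B3LYP/6-31G(d)//B3LYP-D3(BJ)/def2-SVP in the gas phase. The third name brings a 13.4 kcal/mol barrier in electronic energy above the separated molecules at M06-2X/6-31G(d)//B3LYP-D3(BJ)/def2-SVP in the gas phase. The last name has an 11.4 kcal/mol barrier in electronic energy above the separated molecules at PBE0-D3(BJ)/def2-SVP//B3LYP-D3(BJ)/def2-SVP in the gas phase. On its other basis set the entry is a 14.0 kcal/mol barrier in electronic energy above the separated molecules at PBE0-D3(BJ)/def2-TZVP//B3LYP-D3(BJ)/def2-SVP in the gas phase.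

Now the two ends of the step, with `CC1=CNNN1` on one side and the two reactants on the other. The geometry's own level has a -51.4 kcal/mol reaction energy in electronic energy between the separate, relaxed molecules of the two sides at B3LYP-D3(BJ)/def2-SVP in the gas phase. Next in the row stands a -46.9 kcal/mol reaction energy in electronic energy between the separate, relaxed molecules of the two sides at B3LYP/def2-SVP//B3LYP-D3(BJ)/def2-SVP in the gas phase. Its neighbour on the other basis set is a -47.2 kcal/mol reaction energy in electronic energy between the separate, relaxed molecules of the two sides at B3LYP/6-31G(d)//B3LYP-D3(BJ)/def2-SVP in the gas phase. The third name brings a -57.3 kcal/mol reaction energy in electronic energy between the separate, relaxed molecules of the two sides at M06-2X/6-31G(d)//B3LYP-D3(BJ)/def2-SVP in the gas phase. The last name has a -59.8 kcal/mol reaction energy in electronic energy between the separate, relaxed molecules of the two sides at PBE0-D3(BJ)/def2-SVP//B3LYP-D3(BJ)/def2-SVP in the gas phase. On its other basis set the entry is a -54.8 kcal/mol reaction energy in electronic energy between the separate, relaxed molecules of the two sides at PBE0-D3(BJ)/def2-TZVP//B3LYP-D3(BJ)/def2-SVP in the gas phase.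

Back to the barrier, then: how far does each level lie from the geometry's own, taken in the same order? Going from B3LYP-D3(BJ)/def2-SVP to B3LYP/def2-SVP//B3LYP-D3(BJ)/def2-SVP, in electronic energy in the gas phase, raises the barrier, counted from the separated molecules, by 4.9 kcal/mol. With the other basis set, going from B3LYP-D3(BJ)/def2-SVP to B3LYP/6-31G(d)//B3LYP-D3(BJ)/def2-SVP, in electronic energy in the gas phase, raises the barrier, counted from the separated molecules, by 4.4 kcal/mol (this shift includes the effect of dropping the dispersion correction). For the third name, going from B3LYP-D3(BJ)/def2-SVP to M06-2X/6-31G(d)//B3LYP-D3(BJ)/def2-SVP, in electronic energy in the gas phase, moves the barrier, counted from the separated molecules, by 0.7 kcal/mol, which counts as about the same. For the last name, going from B3LYP-D3(BJ)/def2-SVP to PBE0-D3(BJ)/def2-SVP//B3LYP-D3(BJ)/def2-SVP, in electronic energy in the gas phase, lowers the barrier, counted from the separated molecules, by 1.4 kcal/mol. And on its other basis set, going from B3LYP-D3(BJ)/def2-SVP to PBE0-D3(BJ)/def2-TZVP//B3LYP-D3(BJ)/def2-SVP, in electronic energy in the gas phase, raises the barrier, counted from the separated molecules, by 1.2 kcal/mol. Outside that comparison, ωB97M-V/def2-TZVP, which benchmarks usually find more accurate, gives this step a barrier of 16.6 kcal/mol and a reaction energy of -52.7 kcal/mol on the same geometries.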